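Two neighbouring ring carbons carry the substituents in `FC(F)(F)c1cccc([C:5]2=[CH:2][CH:8]=[CH:1][C@@H:4]2[SiH3:3])c1>>FC(F)(F)c1cccc([C@@:5]2([SiH3:3])[CH:2]=[CH:8][CH:1]=[CH:4]2)c1`. C4 bears the silyl group, through Si3, and one hydrogen. C5 bears no hydrogen; its substituent is an aryl ring with a trifluoromethyl group meta to the point of attachment.

The step drawn here, read from left to right, is a [1,5]-sigmatropic shift of a silyl group around a cyclopentadiene ring.

What is the reactant? It is a five-membered ring of carbon atoms. Going around the ring, the atoms run C5, C2, C8, C1, C4, and C4 closes back onto C5. Two double bonds stand in this ring, C5-C2 and C8-C1, and the single bond C2-C8 joins them. C2, C8 and C1 each carry one hydrogen. C4 is the saturated ring carbon. Silicon holds three hydrogens beside its bond to C4.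

Which single bonds to silicon change? Si3-C4 breaks and Si3-C5 forms, so the silyl group ends up on the neighbouring ring carbon. One bond forms and one breaks. The hydrogen on C4 stays on that atom.

What becomes of the double bonds? C5-C2 drops to a single bond, and so does C8-C1. C4-C1 rises to a double bond, and so does C2-C8.

What is new in the product? C5 is now the saturated ring carbon and bears both the silyl group and the aryl ring. C4 now carries its one hydrogen at the end of a double bond. The bonds within the aryl ring and the trifluoromethyl group stay as drawn, and no atom leaves or joins the molecule.

Both barriers are electronic energies in the gas phase, counted from the reactant at its lowest located minimum, on geometries from B3LYP-D3(BJ)/def2-SVP.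

-0.5 kcal/mol: by so much this step's barrier moves from B3LYP/def2-SVP, 17.8 kcal/mol, to B3LYP-D3(BJ)/def2-SVP, 17.3 kcal/mol.

The 212 steps of its class computed alike show -0.4 kcal/mol in the median for that change, eight of ten between -1.1 kcal/mol and +0.4 kcal/mol: this step lies inside that span.

A small median move, -0.4 kcal/mol: on a next step of this class computed alike allow for 0.8 kcal/mol around the barrier at B3LYP/def2-SVP with the median added: so near the sum came to the barrier at B3LYP-D3(BJ)/def2-SVP in eight of ten or more of these steps.

For this step the sum is 17.4 kcal/mol and the barrier at B3LYP-D3(BJ)/def2-SVP 17.3 kcal/mol: 0.1 kcal/mol apart, within the allowance.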